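In `Cc1ccc([C:4]([CH:2]=[CH2:9])=[N+:1]=[N-:6])cc1>>Cc1ccc([C:4]2=[CH:2][CH2:9][N:6]=[N:1]2)cc1`, the bond that has to be made is C9-N6, which joins the terminal nitrogen of the diazo group to the methylene end of the vinyl group. No bond is drawn as broken outright; C9-C2 and C4-N1 drop to single bonds, and C2-C4 rises to a double bond. N1-N6 is drawn as a double bond in both structures. The reactant shows N1 with a plus sign and N6 with a minus sign; the product is drawn with neither sign. C2 stands between C4 and C9 in both structures, C4 carries the aromatic ring with its methyl group on both sides of the arrow, and every hydrogen stays on its atom. C9-N6 joins the two ends of the chain, so a ring closes. The ring of the drawn product has five members.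

As drawn, from left to right, this step is a 1,5-electrocyclisation of a vinyldiazo compound to a 3H-pyrazole.

What is open is the path between these two structures. How high is the barrier on the way to the ring? Where along the path does the transition state lie? In how many stages do the bonds change? How far has the new bond come at each point?

For the numbers below, unless something else is named, an energy here is an electronic energy at B3LYP-D3(BJ)/def2-SVP in the gas phase, and a barrier is counted from the minimum at the reactant end of the path. Charges are IAO charges and bond orders are Wiberg bond orders in the IAO basis. The gap between C9 and N6 is the thing to follow along the path, with its bond order beside it. 3% into the stretch of the path in which the bonds change, the electronic energy at B3LYP-D3(BJ)/def2-SVP in the gas phase stands at 13.2 kcal/mol above the minimum at the reactant end of the path; C9-N6 is 2.58 Å long (bond order 0.13).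

The next place to look at is the top of the climb. The transition state comes at 41% of the stretch of the path in which the bonds change. What do the same two atoms show at that point? 41% into the stretch of the path in which the bonds change, the electronic energy at B3LYP-D3(BJ)/def2-SVP in the gas phase stands at 23.6 kcal/mol above the minimum at the reactant end of the path; C9-N6 is 2.20 Å long (bond order 0.44). Judged by how far the bond changes have come, the transition state is early. The calculation puts the climb at a 23.6 kcal/mol barrier in electronic energy above the minimum at the reactant end of the path at B3LYP-D3(BJ)/def2-SVP in the gas phase, next to a 24.5 kcal/mol barrier in electronic energy above the minimum at the reactant end of the path at ωB97M-V/def2-TZVP//B3LYP-D3(BJ)/def2-SVP in the gas phase.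

Attention then turns to the progress of the new bond. C9-N6 reaches half of its change at 49% of the stretch of the path in which the bonds change. The question of the stages has its answer here as well. Along the path the bonds change in one stage. The ring closure is then followed at the same gap between C9 and N6. 75% into the stretch of the path in which the bonds change, the electronic energy at B3LYP-D3(BJ)/def2-SVP in the gas phase stands at 10.7 kcal/mol above the minimum at the reactant end of the path; C9-N6 is 1.85 Å long (bond order 0.81). The point at 75% of that stretch is not the path's end: its energy stands 19.6 kcal/mol above the minimum at the product end of the path. The calculation gives a reaction energy in electronic energy between the minima at the two ends of the path at B3LYP-D3(BJ)/def2-SVP in the gas phase that comes to -8.9 kcal/mol.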